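The one bond to be broken in `C=C1[CH-:2][C@H:3](N)[N+:9]1=C>>C=C(/[CH:2]=[CH:3]/N)[N:9]=C` is C3-N9. The bonds that change in this step: a carbon-nitrogen bond breaks and a carbon-carbon single bond becomes a double bond; the members of its class, steps that start from one molecule, drawn from a public data set and recomputed here, share this pattern. For the class it counts which bonds change and which of them share an atom, nothing else in the molecule; no member has more than 10 non-hydrogen atoms. The reactant is a neutral molecule built on a four-membered ring of three carbons and one nitrogen, and it carries two opposite formal charges. The unlabelled ring carbon is bonded to C2 and N9 and bears an exocyclic methylene group through a double bond. C2 bears one hydrogen and the formal negative charge. C3, the one stereocentre of the molecule, stands between C2 and N9 and bears one hydrogen and an amino group. N9 bears the formal positive charge and, outside the ring, a double bond to a second methylene carbon, which gives it three carbon neighbours. In the step, C3-N9 breaks and the four-membered ring opens. C2-C3 rises to a double bond. The product is an open chain with no formal charges. New in it is the C2-C3 double bond, drawn trans: C2 bears one hydrogen and the unlabelled carbon, and C3 bears one hydrogen and the amino group. N9 is now bonded to two carbons, by a single bond to the unlabelled carbon and by its double bond to the methylene carbon. The two barriers told here count from the minimum at the reactant end of the path; in this class one molecule passes through the saddle point; all at B3LYP-D3(BJ)/def2-SVP, geometries and harmonic frequencies too, as an ideal gas at 298.15 K and 1 atm. The Gibbs free energy of activation is the electronic barrier plus the changes in zero-point energy and thermal enthalpy, plus the entropy term, which is minus the temperature times the change in entropy. This step's barrier goes from 1.1 kcal/mol in electronic energy to 0.6 kcal/mol in free energy: by -0.5 kcal/mol. -1.0 kcal/mol is the median correction over 74 of the class's steps, and -1.6 kcal/mol to -0.5 kcal/mol holds four in five of them; the step told here lies at the upper end of that range. To estimate a further step of this class, take 1.0 kcal/mol off its electronic barrier and expect to be within 0.6 kcal/mol, as for at least four in five counted steps. For this step the median correction gives 0.1 kcal/mol, the computed barrier 0.6 kcal/mol: a gap of 0.5 kcal/mol, inside the margin.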